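In `COC[C@@H:1]1[CH:8]=[CH:9][C:6]1=O>>COC/[CH:1]=[CH:8]/[CH:9]=[C:6]=O` one bond has to break, C6-C1, and none forms. The drawing also asks for changes in the other ring bonds: C6-C9 rises to a double bond, C8-C1 rises to a double bond and C9-C8 drops to a single bond.

The step drawn here, read from left to right, is an electrocyclic ring opening of a cyclobutenone to a vinylketene.

The reactant is a four-membered ring. C1 is the ring carbon that carries a hydrogen and the methoxymethyl group, and C6 is the carbonyl carbon, so the bond that has to go joins the substituted carbon to the carbonyl carbon.

How far does C6-C1 stretch on the way to the transition state? The optimised structures have C6-C1 at 1.57 Å at the reactant end of the path and C6-C1 at 2.08 Å at the transition state.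

How much of that bond is left there? Bond orders are Wiberg bond orders in the IAO basis and charges are IAO charges, at B3LYP-D3(BJ)/def2-SVP. The saddle point has C6-C1 with a bond order of 0.45 at the transition state, and C6-C1 has covered 54% of the way to its product bond order.

What of the other ring bonds, and how far have they moved? The same structure has C6-C9 with a bond order of 1.31, C8-C1 with a bond order of 1.31 and C9-C8 with a bond order of 1.47.

Where does this place the transition state between the two ends? This is a central transition state, and along the path the bonds change in one stage.

Does either end of the breaking bond pick up charge as it parts? The calculation has a charge of -0.18 e on C1 at the reactant end of the path and a charge of -0.24 e on C1 at the transition state. Beside these stand a charge of 0.38 e on C6 at the reactant end of the path and a charge of 0.39 e on C6 at the transition state.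

How high is the climb to this saddle point, and where does the step end? The setting, unless another is named: free energy (harmonic, 1 M), ωB97M-V/def2-TZVP//B3LYP-D3(BJ)/def2-SVP, the gas phase, with a barrier measured from the minimum at the reactant end of the path. From the calculation comes a barrier that comes to 24.0 kcal/mol in free energy (harmonic, 1 M) above the minimum at the reactant end of the path at ωB97M-V/def2-TZVP//B3LYP-D3(BJ)/def2-SVP in the gas phase. The step closes with a reaction energy of -6.0 kcal/mol in free energy (harmonic, 1 M) between the minima at the two ends of the path at ωB97M-V/def2-TZVP//B3LYP-D3(BJ)/def2-SVP in the gas phase.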